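What is "the barrier" of this step, when one saddle point can be quoted as several numbers?

Start from the drawing: `C[C:7]([CH:4]=[CH2:3])=[CH2:5].C/[N:2]=[CH:8]/c1ccncc1>>C[C:7]1=[CH:4][CH2:3][N:2](C)[C@H:8](c2ccncc2)[CH2:5]1`. C7 carries a methyl group and sits between the two ends of the diene, C5 and C3, which are both methylene ends. N2 carries a methyl group. C8 carries a hydrogen and a pyridyl ring. As drawn, from left to right, this step is a hetero-Diels-Alder reaction of a diene with a heterodienophile. Two bonds form, C5-C8 and C3-N2, and they close a six-membered ring. C7-C4 rises to a double bond, while C5-C7, C4-C3 and C8-N2 each drop to a single bond.

What would someone with only these structures say? The forecaster reasoned that the pyridyl ring on C8 would pull electron density from the imine and help a little. The forecaster judged that an imine with no acid or charge to help it would remain a sluggish partner. One would expect the trade of pi bonds for sigma bonds to release energy. The forecaster argued that the new carbon-nitrogen bond would be weaker than a carbon-carbon bond. It reasoned that the product would lose the conjugation between the pyridyl ring and the imine. It concluded that the step should still run downhill.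

Now for numbers, and one convention comes with them: unless the sentence names something else, read every energy as electronic energy at ωB97M-V/def2-TZVP on geometries from B3LYP-D3(BJ)/def2-SVP in the gas phase and every barrier as measured from the separated molecules. The calculation finds a 23.2 kcal/mol barrier at ωB97M-V/def2-TZVP//B3LYP-D3(BJ)/def2-SVP in the gas phase, in electronic energy, above the separated molecules. The blind forecast of 29.0 kcal/mol for the barrier in electronic energy above the separated molecules at ωB97M-V/def2-TZVP//B3LYP-D3(BJ)/def2-SVP in the gas phase was 5.8 kcal/mol too high.

That is one kind of energy among several. Zero-point energy comes next, giving a 24.8 kcal/mol barrier at ωB97M-V/def2-TZVP//B3LYP-D3(BJ)/def2-SVP in the gas phase, in electronic energy with zero-point energy, above the separated molecules. The enthalpy of activation is the difference in enthalpy between the saddle point and the starting molecules, the heat that must go in at constant pressure to reach the saddle point. Enthalpy brings a 24.2 kcal/mol barrier at ωB97M-V/def2-TZVP//B3LYP-D3(BJ)/def2-SVP in the gas phase, in enthalpy, above the separated molecules. Free energy in its harmonic form brings a 37.9 kcal/mol barrier at ωB97M-V/def2-TZVP//B3LYP-D3(BJ)/def2-SVP in the gas phase, in free energy (harmonic, 1 atm), above the separated molecules. Treating the low modes after Grimme gives a 38.7 kcal/mol barrier at ωB97M-V/def2-TZVP//B3LYP-D3(BJ)/def2-SVP in the gas phase, in free energy (low modes after Grimme, 1 atm), above the separated molecules. The standard state is the remaining choice, and the harmonic treatment then gives a 36.0 kcal/mol barrier at ωB97M-V/def2-TZVP//B3LYP-D3(BJ)/def2-SVP in the gas phase, in free energy (harmonic, 1 M), above the separated molecules. The low-mode treatment at that standard state gives a 36.8 kcal/mol barrier at ωB97M-V/def2-TZVP//B3LYP-D3(BJ)/def2-SVP in the gas phase, in free energy (low modes after Grimme, 1 M), above the separated molecules.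

Next, keep the geometries and change the method: on the geometries optimised at B3LYP-D3(BJ)/def2-SVP, the saddle point's and those of the minima on both sides, the barrier in electronic energy above the separated molecules in the gas phase comes to 16.1 kcal/mol at B3LYP-D3(BJ)/def2-SVP, 19.9 kcal/mol at B3LYP-D3(BJ)/def2-TZVP, 20.2 kcal/mol at M06-2X/6-311+G(d,p), 19.7 kcal/mol at ωB97X-D/def2-SVP and 23.2 kcal/mol at ωB97M-V/def2-TZVP. Three shifts can be read against the geometry's own level. First, from B3LYP-D3(BJ)/def2-SVP to B3LYP-D3(BJ)/def2-TZVP//B3LYP-D3(BJ)/def2-SVP the barrier, counted from the separated molecules, rises by 3.8 kcal/mol; both barriers are in electronic energy in the gas phase. Next, from B3LYP-D3(BJ)/def2-SVP to M06-2X/6-311+G(d,p)//B3LYP-D3(BJ)/def2-SVP the barrier, counted from the separated molecules, rises by 4.1 kcal/mol; both barriers are in electronic energy in the gas phase. Then, from B3LYP-D3(BJ)/def2-SVP to ωB97X-D/def2-SVP//B3LYP-D3(BJ)/def2-SVP the barrier, counted from the separated molecules, rises by 3.6 kcal/mol; both barriers are in electronic energy in the gas phase.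

Continuum solvent is the last choice. Going from the gas phase to a conductor-like polarizable continuum model of acetonitrile at B3LYP-D3(BJ)/def2-SVP, in electronic energy, raises the barrier, counted from the separated molecules, by 1.3 kcal/mol. Likewise, going from the gas phase to the SMD (solvation model based on density) continuum model of acetonitrile at B3LYP-D3(BJ)/def2-SVP, in electronic energy, moves the barrier, counted from the separated molecules, by 0.7 kcal/mol: the two values count as about the same. For toluene, going from the gas phase to a conductor-like polarizable continuum model of toluene at B3LYP-D3(BJ)/def2-SVP, in electronic energy, moves the barrier, counted from the separated molecules, by 0.7 kcal/mol: the two values count as about the same. And finally, going from the gas phase to the SMD (solvation model based on density) continuum model of toluene at B3LYP-D3(BJ)/def2-SVP, in electronic energy, moves the barrier, counted from the separated molecules, by 0.5 kcal/mol: the two values count as about the same.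

Where does the step lead? The separated molecules show a -33.4 kcal/mol reaction energy at ωB97M-V/def2-TZVP//B3LYP-D3(BJ)/def2-SVP in the gas phase, in electronic energy, between the separate, relaxed molecules of the two sides. The path itself has a -29.4 kcal/mol reaction energy at ωB97M-V/def2-TZVP//B3LYP-D3(BJ)/def2-SVP in the gas phase, in electronic energy, between the minima at the two ends of the path. The geometry's own level has a -27.7 kcal/mol reaction energy at B3LYP-D3(BJ)/def2-SVP in the gas phase, in electronic energy, between the minima at the two ends of the path. The blind forecast of -24.0 kcal/mol for the reaction energy in electronic energy between the separate, relaxed molecules of the two sides at ωB97M-V/def2-TZVP//B3LYP-D3(BJ)/def2-SVP in the gas phase was 9.4 kcal/mol too high.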